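How far is the reaction energy of a step like this one corrected, and in which direction?

Look at what sits at the reacting atoms in `O=c1o[cH:6][cH:3][cH:5][cH:9]1.Fc1c(F)c(F)c([CH:8]=[CH2:4])c(F)c1F>>O=C1O[C@H:6]2[CH:3]=[CH:5][C@@H:9]1[CH2:4][C@H:8]2c1c(F)c(F)c(F)c(F)c1F`: the ring oxygen on C6, the carbonyl carbon on C9, the pentafluorophenyl group on C8, and two hydrogens on C4, the methylene end of a vinyl group. The step drawn here, read from left to right, is a Diels-Alder reaction of a 2-pyrone with an alkene.

The left side holds two molecules. One is the pyrone, a six-membered lactone ring with one hydrogen on each of C6, C3, C5 and C9. The other is pentafluorostyrene, in which C4 and C8 are joined by the double bond of the vinyl group. The right side holds one molecule, a bridged bicyclic lactone.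

Two bonds form between the partners. C9-C4 is a new bond from the carbon beside the carbonyl carbon to the methylene end. C6-C8 is a new bond from the carbon beside the ring oxygen to the carbon that bears the fluorinated ring.

Written with alternating bonds, the pyrone has its double bonds at C3-C6 and C9-C5. C3-C6 drops to a single bond, and so does C9-C5. C4-C8 also drops to a single bond. C5-C3 rises to a double bond.

In the product, C6 and C9 are the bridgeheads, and C6, C9 and C8 are each drawn with a defined configuration.

For both reaction energies the reactant side's energy is taken off the product side's: a difference between the separate, relaxed molecules of the two sides; the class is one in which two molecules become one; energies, geometries and harmonic frequencies alike come from B3LYP-D3(BJ)/def2-SVP, gas phase; 298.15 K, every species an ideal gas at 1 atm. This step has an electronic reaction energy of -23.1 kcal/mol; in free energy it stands at -4.2 kcal/mol: a correction of +18.9 kcal/mol. Two molecules end as one, so free motion has turned into vibration: the entropy term alone comes to +15.5 kcal/mol; the rest of the correction, +3.4 kcal/mol, is zero-point energy and thermal enthalpy. Class aside, over 22,021 computed steps in which two molecules become one, none larger than 28 non-hydrogen atoms, the correction has a median of +18.1 kcal/mol, and four in five lie between +16.1 kcal/mol and +19.7 kcal/mol; without a class to go by, the estimate is the electronic reaction energy plus 18.1 kcal/mol, give or take 2.0 kcal/mol. That count is mostly of cycloadditions, though, and a whole class of any kind can lie outside its margin, often at about 15 kcal/mol. Set apart as this class, 317 counted steps show a median correction of +18.8 kcal/mol, with +18.1 kcal/mol to +19.5 kcal/mol for four in five; the step told here stands inside that range. With the class known, add 18.8 kcal/mol to a further step's electronic reaction energy to get the one in free energy, with a margin of 0.7 kcal/mol (how far that range reaches from its median); such a margin covers the correction alone and says nothing of how accurate either reaction energy is. On this step the coarser rule gives -5.0 kcal/mol against -4.2 kcal/mol computed: 0.8 kcal/mol apart, inside the coarser rule's margin of 2.0 kcal/mol. The class's rule on this step: -23.1 kcal/mol plus 18.8 kcal/mol gives -4.3 kcal/mol, 0.1 kcal/mol from the computed -4.2 kcal/mol, inside the class's margin of 0.7 kcal/mol; of the two the class's rule lands nearer.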